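`CC(C)[C:5](/[CH:4]=[N:1]/C)=[C:8](\C)[CH3:6]`

The bond to be made is H6-N1 and the bond to be broken is H6-C6, in the reaction `CC(C)[C:5](/[CH:4]=[N:1]/C)=[C:8](\C)[CH3:6]>>CC(C)/[C:5](=[CH:4]/[NH:1]C)[C:8](C)=[CH2:6]`. As drawn, from left to right, this step is a [1,5] sigmatropic shift of hydrogen from a methyl group, cis to the imine carbon and facing the lone pair of nitrogen, to the nitrogen of a 1-azadiene, giving a dienamine. The left side is a single open-chain molecule, an imine with its double bond at C4-N1 and a carbon-carbon double bond at C8-C5, and the single bond C5-C4 joins the two. N1 carries a methyl group besides its lone pair, and C4 carries one hydrogen. C5 bears an isopropyl group. C8 bears two methyl groups as drawn: C6, which holds H6, and a second one. The atoms C6, C8, C5, C4 and N1 form a chain of five heavy atoms, with H6 on one end of it on the left side and on the other end on the right side. The right side is again a single open-chain molecule, in which N1 carries the former H6 beside its methyl group and C6 is a methylene end with two hydrogens. C6-C8 rises to a double bond and C5-C4 rises to a double bond. C8-C5 drops to a single bond and C4-N1 drops to a single bond. As drawn in the product, N1 stands cis to C8 across the C5-C4 double bond, and trans to the isopropyl group on C5.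

Throughout this class one molecule becomes another; each reaction energy is the difference between the reactant and the product, each at its lowest located minimum: what the product side has, less what the reactant side has; the geometries, the harmonic frequencies and the energies all come from one level, B3LYP-D3(BJ)/def2-SVP in the gas phase. A correction of +0.9 kcal/mol leads from this step's reaction energy of 2.7 kcal/mol in electronic energy to 3.6 kcal/mol with zero-point energy. The correction is a change in zero-point energy, the energy that every vibration keeps even at absolute zero: no molecule is gained or lost here, so the correction reflects stiffer or softer vibrations, not more or fewer of them. Class aside, over 14,077 computed steps in which one molecule becomes another, none larger than 26 non-hydrogen atoms, the correction has a median of 0.0 kcal/mol, and four in five lie between -0.9 kcal/mol and +1.8 kcal/mol; for any such step of a class not counted here the electronic reaction energy stands as the estimate; margin 1.8 kcal/mol. Among 71 counted steps of this class the median correction is +0.9 kcal/mol; +0.8 kcal/mol to +1.2 kcal/mol holds four in five; this step's own correction lies inside that range. Knowing the class sharpens the estimate: add 0.9 kcal/mol to the electronic reaction energy of a further step to reach the one with zero-point energy, margin 0.3 kcal/mol (how far that range reaches from its median); neither margin says how accurate a reaction energy is at this level: each measures the spread of the correction. Here the rule by the count of molecules leaves 2.7 kcal/mol as it stands, and the calculation gives 3.6 kcal/mol: a gap of 0.9 kcal/mol, inside that rule's margin of 1.8 kcal/mol. The class's rule on this step: 2.7 kcal/mol plus 0.9 kcal/mol gives 3.6 kcal/mol, which is the computed value to the tenth; on this step the class's rule is the closer of the two.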